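`CO[C:2](=[O:3])[CH-:1][N+:8]#[C:6]c1cccc(C#N)c1>>CO[c:2]1[o:3][c:6](-c2cccc(C#N)c2)[n:8][cH:1]1`

`CO[C:2](=[O:3])[CH-:1][N+:8]#[C:6]c1ccc(F)cc1>>CO[c:2]1[o:3][c:6](-c2ccc(F)cc2)[n:8][cH:1]1`

The two reactions drawn here belong to one class: read from left to right, each is a ring closure of a C-acyl nitrile ylide to an oxazole.

What stays the same in both: the reacting core. C1 is the ylide carbon, carrying one hydrogen and the formal negative charge. It is bonded to the ester carbon C2 and to N8, which carries the formal positive charge. N8 is triple-bonded to C6. C2 holds the methoxy group and the carbonyl oxygen O3. Reading along the chain gives O3, C2, C1, N8, C6, with O3 at one end and C6 at the other.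

One bond forms in both reactions, C6-O3, and it closes the chain into a ring; no bond breaks as drawn. Bond orders change in the drawing as well: C2-O3 drops to a single bond, C1-C2 rises to a double bond, and C6-N8 goes from triple to double. The formal charges on C1 and N8 are gone in the product.

The one group that is changed is the aryl group on C6, so it sits directly on an atom that gains a bond. In the 3-cyanophenyl member, that ring has a cyano group meta to the ring carbon bonded to C6. In the 4-fluorophenyl member, it has a fluorine para to that carbon.

Each product is a neutral oxazole, a five-membered ring of O3, C2, C1, N8 and C6. The methoxy group stays on C2, C1 keeps its hydrogen, and C6 keeps its aryl group.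

Which barrier is the lower is said only for gaps over 1.0 kcal/mol; the zero of both barriers is the reactant at its lowest located minimum; electronic energy and the gas phase apply to every barrier here; both levels use one set of geometries, optimised at B3LYP-D3(BJ)/def2-SVP.

At B3LYP-D3(BJ)/def2-SVP the barrier is 6.0 kcal/mol for the 3-cyanophenyl member and 7.1 kcal/mol for the 4-fluorophenyl member: the 3-cyanophenyl member has the lower barrier, by 1.1 kcal/mol.

At B3LYP-D3(BJ)/def2-TZVP, the 3-cyanophenyl member has a barrier of 6.5 kcal/mol and the 4-fluorophenyl member one of 8.0 kcal/mol; between the two lies a gap of 1.5 kcal/mol, the 3-cyanophenyl member being the lower.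

With the change of level the 3-cyanophenyl member's barrier moves by +0.5 kcal/mol and the 4-fluorophenyl member's by +0.9 kcal/mol; the gap, the 4-fluorophenyl member's barrier less the 3-cyanophenyl member's, goes from +1.1 kcal/mol to +1.5 kcal/mol: a move of 0.4 kcal/mol.

For the 40 pairs counted in this class, which 41 reactions make up, the median size of a barrier's move is 0.3 kcal/mol, that of a gap's move 0.3 kcal/mol; 0.5 kcal/mol or less is the move of eight gaps in ten; of the 23 pairs with a called gap at B3LYP-D3(BJ)/def2-SVP the order is the same at B3LYP-D3(BJ)/def2-TZVP for 22, the other way round for none and too close to call for 1; this pair is one of those counted.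

As for a further pair of this class, the gap at B3LYP-D3(BJ)/def2-SVP carries over to B3LYP-D3(BJ)/def2-TZVP as it is, within 0.5 kcal/mol in eight cases of ten; a single barrier moves no further here than a gap: 0.3 kcal/mol in the median against 0.3 kcal/mol; none of these numbers says how accurate either level is.

The gap of this pair moves by 0.4 kcal/mol, which lies within the 0.5 kcal/mol that covers eight cases of ten; the pair's order holds: the 3-cyanophenyl member has the lower barrier at B3LYP-D3(BJ)/def2-SVP and at B3LYP-D3(BJ)/def2-TZVP.

How often such an estimate holds was counted on some computed cases of the class; for further cases it may hold less often.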